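Reading `O=C(C(F)(F)F)[C:5]1=[CH:7][C@H:10]2[CH:3]=[CH:6][C@@H:4]1[CH2:8][CH2:1]2>>O=C(C(F)(F)F)[c:5]1[cH:7][cH:10][cH:3][cH:6][cH:4]1.[CH2:8]=[CH2:1]` from the left, a trifluoroacetyl group sits on C5, and C5 is bonded to the bridgehead carbon C4. The step drawn here, read from left to right, is a retro-Diels-Alder loss of an alkene from a bicyclooctadiene to an arene.

The reactant `O=C([C:5]1=[CH:7][C@H:10]2[CH:3]=[CH:6][C@@H:4]1[CH2:8][CH2:1]2)C(F)(F)F` is a bicyclic ketone. Its two bridgeheads, C4 and C10, each carry one hydrogen and are joined by three bridges. One bridge runs from C4 through C5 and C7 to C10, with a double bond between C5 and C7, and C7 carries a hydrogen. The second runs from C4 through C6 and C3 to C10, with a double bond between C6 and C3, and each of those two carbons carries a hydrogen. The third runs from C4 through the methylene carbons C8 and C1 to C10. Two bonds break: C4-C8 and C10-C1, one at each bridgehead. The methylene bridge leaves as ethene, `[CH2:8]=[CH2:1]`, and C8-C1 rises to a double bond. The other product, `O=C([c:5]1[cH:7][cH:10][cH:3][cH:6][cH:4]1)C(F)(F)F`, is trifluoroacetophenone, in which C5, C7, C10, C3, C6 and C4 make up the benzene ring. In that ring, C10-C7, C10-C3, C5-C4 and C4-C6 gain double-bond character, while the drawn double bonds C7-C5 and C6-C3 become ring bonds.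

The geometries come from B3LYP-D3(BJ)/def2-SVP and stay the same at both levels; reaction energies are differences between the separate, relaxed molecules of the two sides; electronic energies in the gas phase are used throughout. This step's reaction energy reads 0.5 kcal/mol at B3LYP-D3(BJ)/def2-SVP and 4.1 kcal/mol at ωB97M-V/def2-TZVP: the reaction energy shifts by +3.6 kcal/mol. Within the class, over 149 counted steps, the median shift is +3.6 kcal/mol and eight of ten fall between +2.4 kcal/mol and +5.3 kcal/mol; this step, one of those counted, lies inside that span. Given a further step of the class, the estimate of the reaction energy at ωB97M-V/def2-TZVP is the value at B3LYP-D3(BJ)/def2-SVP plus 3.6 kcal/mol, usually to within 1.7 kcal/mol (how far that span reaches from its median); the margin is on the shift between the two levels alone, not on how accurate either level is. Worked on this step, 0.5 kcal/mol plus 3.6 kcal/mol makes 4.1 kcal/mol: the value at ωB97M-V/def2-TZVP, to the tenth.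

How often such an estimate holds was counted on some computed cases of the class; for further cases it may hold less often.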